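Let me read the structures as drawn. One partner is `O[CH:6]=[O:8]`. Its carbon C6 carries a hydroxyl group, a hydrogen and the doubly bonded oxygen O8. The other partner is `N[C:2](N)=[N:5]O`. Its carbon C2 carries two amino groups and is doubly bonded to N5. N5 in turn carries a hydroxyl group. The product is `N[C:2]1(N)[O:8][CH:6](O)[N:5]1O`. It holds a ring of four atoms: C2, O8, C6 and N5.

Which bonds must change? N5-C6 forms. C2-O8 forms. C6-O8 drops to a single bond. C2-N5 drops to a single bond. So two double bonds lie across each other and the reacting atoms make a ring of four atoms at the transition state.

Now the expectation, taken from the structures alone. The forecaster reasoned that the lone pairs of the nitrogens on C2 would push electron density onto N5. It reasoned that N5 would then be the attacking atom and C6 the site of attack. So N5-C6 was expected to change before C2-O8. The forecaster pictured negative charge gathering on O8 and positive charge spread over C2 and its nitrogens. It thought that O8 would then swing onto C2 to close the ring. The forecaster assumed that no minimum would lie between these two events, so the path should run in two stages through one saddle. The saddle was expected to be central on the path. The forecaster argued that the small ring, the hydroxyl group on C6 and the lack of a medium should all add to the barrier.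

I commit to walking the path now, from the reactant end. I need conventions before any number. For the energies, the level is B3LYP-D3(BJ)/def2-SVP in the gas phase and the energies are given in electronic energy, unless something else is named; a barrier is counted from the complex of the two partners. For the electronic measures, the charges are IAO charges and the bond orders are of Wiberg's kind, in the IAO basis.

My opening stop is near the start of the stretch. I look at the two new contacts across the ring. The calculation finds that at 25% of the stretch of the path in which the bonds change the electronic energy at B3LYP-D3(BJ)/def2-SVP in the gas phase is 26.7 kcal/mol above the complex of the two partners, with N5-C6 at 1.98 Å (bond order 0.29), C2-O8 at 2.60 Å (0.01).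

Next question: where is the top? In the calculation, the transition state lies at 70% of the stretch of the path in which the bonds change. The climb comes out as a 46.5 kcal/mol barrier in electronic energy above the complex of the two partners at B3LYP-D3(BJ)/def2-SVP in the gas phase. Beside it stands a 42.8 kcal/mol barrier in electronic energy above the complex of the two partners at ωB97M-V/def2-TZVP//B3LYP-D3(BJ)/def2-SVP in the gas phase. On the height of the climb: the blind forecast of 38.0 kcal/mol for the barrier in electronic energy above the complex of the two partners at B3LYP-D3(BJ)/def2-SVP in the gas phase lies 8.5 kcal/mol under the calculated value.

What about the place of the top among the bond changes? The blind forecast that the transition state would be central does not hold: judged by how far the bond changes have come, the transition state is late.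

Now the sequence of the two new bonds. I want one marker for each. For the nitrogen-carbon contact, N5-C6 is half changed at 37% of the stretch of the path in which the bonds change. For the carbon-oxygen contact, C2-O8 is half changed at 78% of that stretch. Turning to the sequence itself, the blind forecast that N5-C6 would change before C2-O8 along the path holds: along the path C2-O8 lags behind N5-C6.

Does the path show separate stages? The forecast that the path would run in two stages does not hold: the path runs in one stage.

One stop remains, the product end of the stretch. I look at the same two contacts again, now as ring bonds. The optimised path shows that at 100% of the stretch of the path in which the bonds change the electronic energy at B3LYP-D3(BJ)/def2-SVP in the gas phase is 39.8 kcal/mol above the complex of the two partners, with N5-C6 at 1.48 Å (bond order 0.94), C2-O8 at 1.53 Å (0.76).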